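Notes on the formyl shift around the five-membered ring. As drawn: `CC(C)O[C:7]1=[CH:1][CH:9]=[CH:8][C@:3]1(C)[CH:6]=O>>CC(C)O[C@@:7]1([CH:6]=O)[CH:1]=[CH:9][CH:8]=[C:3]1C`. The ring is C7, C1, C9, C8, C3. On the left, C3 is the saturated ring carbon and carries a methyl group and the formyl carbon C6. C7, its ring neighbour, carries the isopropoxy group and a double bond to C1. C9 and C8 are joined by the second ring double bond. On the right, C7 is the saturated carbon, holding the isopropoxy group and the formyl carbon, and C3 keeps its methyl group and has a double bond to C8.

As drawn, from left to right, this step is a [1,5]-sigmatropic shift of an acyl group around a cyclopentadiene ring.

So C6-C7 forms and C6-C3 breaks. C3-C8 and C1-C9 each rise to a double bond, and C7-C1 and C9-C8 each drop to a single bond.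

What to expect from the structures alone? The forecaster reasoned that an acyl group should shift readily around the ring. It reasoned that the carbonyl carbon could reach both ring carbons through its low-lying pi system. It pictured a bridged transition state with C6 over the C3 to C7 edge and equidistant from both. The forecaster argued that the isopropoxy group should raise the electron density at C7 and help C6 attach there, but the premise is mistaken: an alkoxy group enriches the far carbon of the double bond, here C1, rather than its own carbon. The forecaster expected a barrier below that of a hydrogen or alkyl shift. The forecaster expected C6-C3 and C6-C7 to change in concert. That bridged geometry should place the transition state midway between the two ends, on a path of one stage through a single saddle point.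

Now along the path. Unless something else is named, an energy here is an electronic energy at B3LYP-D3(BJ)/def2-SVP in the gas phase and a barrier is counted from the minimum at the reactant end of the path. By bond order is meant the Wiberg bond order in the IAO basis.

Start with the two bonds at C6: 50% into the stretch of the path in which the bonds change, the electronic energy at B3LYP-D3(BJ)/def2-SVP in the gas phase stands at 24.3 kcal/mol above the minimum at the reactant end of the path; C6-C7 is 1.98 Å long (bond order 0.30), C6-C3 is 1.91 Å long (0.48).

Where does the transition state lie? The transition state is reached at 57% of the stretch of the path in which the bonds change. The blind forecast that the transition state would be central holds: early or late is judged here by the bond orders: on average the two forming and breaking bonds have come 53% of their way at the transition state (early under 40%, late over 60%), which makes it central; the place on the way, in per cent of the stretch, is a second measure.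

How high is the climb? With the energies taken at the second level, the calculation has a barrier that comes to 27.7 kcal/mol above the minimum at the reactant end of the path, in electronic energy at ωB97M-V/def2-TZVP//B3LYP-D3(BJ)/def2-SVP in the gas phase. Beside it stands a barrier that comes to 25.3 kcal/mol above the minimum at the reactant end of the path, in electronic energy at B3LYP-D3(BJ)/def2-SVP in the gas phase. The blind forecast of 18.0 kcal/mol for the barrier in electronic energy above the minimum at the reactant end of the path at B3LYP-D3(BJ)/def2-SVP in the gas phase was 7.3 kcal/mol too low.

On the timing at C6: the blind forecast that the two bonds would change together along the path is one that the bond orders lean against: they put the breaking of C6-C3 ahead of the forming of C6-C7, though not by enough on every measure for a firm call.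

Look again at C6-C7 and C6-C3: 74% into the stretch of the path in which the bonds change, the electronic energy at B3LYP-D3(BJ)/def2-SVP in the gas phase stands at 19.6 kcal/mol above the minimum at the reactant end of the path; C6-C7 is 1.74 Å long (bond order 0.68), C6-C3 is 2.15 Å long (0.14).

The path goes on beyond the point at 74% of that stretch: the energy there is still 11.0 kcal/mol above the minimum at the product end of the path. The calculation gives an 8.6 kcal/mol reaction energy between the minima at the two ends of the path, in electronic energy at B3LYP-D3(BJ)/def2-SVP in the gas phase.

And the shape of the path? The blind forecast that the path would run in one stage holds: the path has a single stage.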